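`C[C:9]1=[C:7](C(=O)C(F)(F)F)[N:8](C)[C:4](=[O:2])[C:1]1=O`

The forecaster thought at once of C4 in the step `C[C:9]1=[C:7](C(=O)C(F)(F)F)[N:8](C)[C:4](=[O:2])[C:1]1=O>>C[C:9](/[C:7](C(=O)C(F)(F)F)=[N:8]/C)=[C:1]=O.[C-:4]#[O+:2]`. The drawn ring has five members: N8, C4, C1, C9 and C7. C4 bears O2 and C1 bears an oxygen of its own, so two carbonyl carbons stand side by side in the ring. N8 carries a methyl group, C9 carries another, and C7 carries the trifluoroacetyl group. On the right of the arrow, N8-C4 and C4-C1 break, C9-C7 drops from a double to a single bond, C4 and O2 appear as `[C-]#[O+]`, and the rest of the ring is the open chain `C/[N:8]=[C:7](\C(=O)C(F)(F)F)[C:9](C)=[C:1]=O`, with C1 and C9 joined in a ketene and N8 and C7 joined in an imine. The step drawn here, read from left to right, is a loss of carbon monoxide from a pyrrole-2,3-dione to an imidoylketene.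

The forecaster reasoned that a bond between two adjacent carbonyl carbons should be intrinsically weak. It expected C4-C1 to stretch readily on the way to the saddle point. The forecaster argued that donation from the nitrogen lone pair into the C4 carbonyl would reinforce N8-C4. That bond was expected to be only moderately stretched at the saddle point, and C4-C1 was expected to be the longer of the two there. The forecaster judged that the tight hold of nitrogen on its carbonyl would raise the barrier. It reasoned that the trifluoroacetyl group on C7 would lower the cost somewhat, and that the methyl group on C9 should be neutral to slightly helpful. The forecaster pictured a transition state that would stand central between the ring and the cleaved products.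

The calculation takes these questions in turn, beginning with the overall form of the reaction path. Seen as a whole, the path runs in one stage. The next matter is the amide link of the ring. Along the path one meets N8-C4 measuring 1.38 Å at the reactant end of the path and then N8-C4 measuring 2.11 Å at the transition state. The forecast of 1.75 Å for N8-C4 was 0.36 Å too short. The carbon-carbon bond between the two carbonyl carbons comes next. For this bond the computed path has C4-C1 measuring 1.55 Å at the reactant end of the path and then C4-C1 measuring 2.24 Å at the transition state. The forecast of 2.10 Å for C4-C1 was 0.14 Å too short, which counts as a hit.

How far have the bonds changed at the saddle point? By bond order is meant the Wiberg bond order in the IAO basis, by charge the IAO charge, at B3LYP-D3(BJ)/def2-SVP. The bond order of N8-C4 at the transition state, 0.29, and that of C4-C1, 0.26, are about the same. The other ring bonds carry a bond order of 1.68 for N8-C7 at the transition state, a bond order of 1.46 for C1-C9 and a bond order of 1.16 for C9-C7. The carbon-oxygen bond of the departing carbonyl group shows a bond order of 2.35 for C4-O2. Expressed as progress, N8-C4 stands at 76% of its change in bond order, and C4-C1 stands at 70% of its change in bond order. On average the two breaking bonds stand at 73% of their change in bond order. The blind forecast that the transition state would be central does not hold: the saddle point is late.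

Charges come next, atom by atom, each pair running from one end of the comparison to the other. For C4 the pair is a charge of 0.37 e on C4 at the reactant end of the path and a charge of 0.20 e on C4 at the transition state. C1 has a charge of 0.31 e on C1 at the reactant end of the path and a charge of 0.43 e on C1 at the transition state. N8 has a charge of -0.16 e on N8 at the reactant end of the path and a charge of -0.22 e on N8 at the transition state.

The energies remain to be stated. What follows is electronic energy at ωB97M-V/def2-TZVP on geometries from B3LYP-D3(BJ)/def2-SVP in the gas phase wherever nothing else is named, with each barrier counted from the minimum at the reactant end of the path. For the step as drawn, the calculation has a 29.6 kcal/mol reaction energy in electronic energy between the minima at the two ends of the path at ωB97M-V/def2-TZVP//B3LYP-D3(BJ)/def2-SVP in the gas phase. The climb to the saddle point comes out as a 46.5 kcal/mol barrier in electronic energy above the minimum at the reactant end of the path at ωB97M-V/def2-TZVP//B3LYP-D3(BJ)/def2-SVP in the gas phase. The blind forecast of 37.0 kcal/mol for the barrier in electronic energy above the minimum at the reactant end of the path at ωB97M-V/def2-TZVP//B3LYP-D3(BJ)/def2-SVP in the gas phase was 9.5 kcal/mol too low.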